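`C=C(C)[C:3](N)([C-:4]=[NH2+:8])[O:1]C`

Start with C3 in the starting material. It carries an amino group, an isopropenyl group, a methoxy group joined through O1, and the neighbouring carbon C4. C4 has only two bonding partners as drawn, C3 and N8, and it bears a formal negative charge. N8 is double-bonded to C4, has two hydrogens and bears a formal positive charge. The reaction as drawn is `C=C(C)[C:3](N)([C-:4]=[NH2+:8])[O:1]C>>C=C(C)/[C:3](N)=[C:4](/[O:1]C)[NH2:8]`.

Reading across the arrow, the methoxy group has moved from C3 to its neighbour C4. C4-O1 forms and C3-O1 breaks. C4-N8 drops to a single bond, and C4-C3 rises to a double bond. The amino and isopropenyl groups stay on C3, N8 keeps its two hydrogens, and the drawn product carries no formal charges. At the saddle point the three atoms C3, C4 and O1 form a ring, and C4-N8 lies outside that ring.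

That saddle point and the minima on both sides were optimised at B3LYP-D3(BJ)/def2-SVP. The other levels here, M06-2X/def2-TZVP and ωB97M-V/def2-TZVP, are single points on those same geometries. How high is the climb for the methoxy group on its way from one carbon to the next? How much energy comes out on reaching the product? And how far do these numbers differ from level to level?

What follows is electronic energy at B3LYP-D3(BJ)/def2-SVP in the gas phase wherever nothing else is named, with each barrier counted from the minimum at the reactant end of the path. The calculation gives the migration of the methoxy group a barrier of 31.6 kcal/mol in electronic energy above the minimum at the reactant end of the path at B3LYP-D3(BJ)/def2-SVP in the gas phase. Reaching the product comes with a -35.7 kcal/mol reaction energy in electronic energy between the minima at the two ends of the path at B3LYP-D3(BJ)/def2-SVP in the gas phase.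

Now take the same structures to the next of the named levels. The computed migration now has a barrier of 37.9 kcal/mol in electronic energy above the minimum at the reactant end of the path at M06-2X/def2-TZVP//B3LYP-D3(BJ)/def2-SVP in the gas phase. The product end of this step stands at a -34.1 kcal/mol reaction energy in electronic energy between the minima at the two ends of the path at M06-2X/def2-TZVP//B3LYP-D3(BJ)/def2-SVP in the gas phase. Set against B3LYP-D3(BJ)/def2-SVP, M06-2X/def2-TZVP//B3LYP-D3(BJ)/def2-SVP raises the barrier, counted from the minimum at the reactant end of the path, by 6.4 kcal/mol, both in electronic energy in the gas phase.

One level remains. For the same methoxy migration, the calculation arrives at a barrier of 36.3 kcal/mol in electronic energy above the minimum at the reactant end of the path at ωB97M-V/def2-TZVP//B3LYP-D3(BJ)/def2-SVP in the gas phase. Across the whole step there is a -31.4 kcal/mol reaction energy in electronic energy between the minima at the two ends of the path at ωB97M-V/def2-TZVP//B3LYP-D3(BJ)/def2-SVP in the gas phase. Set against B3LYP-D3(BJ)/def2-SVP, ωB97M-V/def2-TZVP//B3LYP-D3(BJ)/def2-SVP raises the barrier, counted from the minimum at the reactant end of the path, by 4.7 kcal/mol, both in electronic energy in the gas phase.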